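The bonds that have to be made and broken carry their atom labels in the reaction as drawn: `CC(=O)N(C)c1cccc([C:4]2=[CH:9][C:5](=[O:6])[C:10](=[O:1])[O:7]2)c1>>CC(=O)N(C)c1cccc([C:4]([CH:9]=[C:5]=[O:6])=[O:7])c1.[C-:10]#[O+:1]`. As drawn, from left to right, this step is a loss of carbon monoxide from a furan-2,3-dione to an alpha-oxoketene.

Two bonds break, O7-C10 and C10-C5, and both end at C10. No two atoms that start apart end up bonded, and the other drawn changes are changes of bond order.

The reactant is a five-membered ring of four carbons and one oxygen, with a benzene ring as its substituent. Going round the ring, the atoms are C4, C9, C5, C10 and O7, and O7 closes back onto C4. C4 is double-bonded to C9, singly bonded to O7, and carries the benzene ring. C9 bears one hydrogen beyond its two ring neighbours. C5 holds O6 as a ketone oxygen. C10 stands next to it and holds O1 as a carbonyl oxygen, and its third bond goes to the ring oxygen O7. C10 is the carbonyl carbon of a ring ester. The benzene ring has a second substituent, meta to C4: a nitrogen bearing a methyl group and an acetyl group. That amide and the benzene ring stay untouched in this step.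

With O7-C10 and C10-C5 gone, the ring is open and C10 leaves with O1 as carbon monoxide, where C10-O1 rises to a triple bond. O7 stays on C4, and O7-C4 rises to a double bond, giving an aryl ketone. C9-C4 drops to a single bond. C5-C9 rises to a double bond, and C5 now bears only C9 and O6, each by a double bond: this is the ketene carbon.

Geometries from B3LYP-D3(BJ)/def2-SVP; on them electronic energies in the gas phase, barriers from the reactant at its lowest located minimum. The barrier of this step: 28.7 kcal/mol at B3LYP/def2-SVP; 28.5 kcal/mol at B3LYP-D3(BJ)/def2-SVP; the move, -0.2 kcal/mol. The class's own record, 219 steps computed alike: a median move of -0.5 kcal/mol, eight of ten from -1.0 kcal/mol to -0.2 kcal/mol: this step lies at the upper edge of that span. A small median move, -0.5 kcal/mol: on a next step of this class computed alike allow for 0.5 kcal/mol around the barrier at B3LYP/def2-SVP with the median added: so near the sum came to the barrier at B3LYP-D3(BJ)/def2-SVP in eight of ten or more of these steps. For this step too the sum came within the allowance: 28.2 kcal/mol, 0.3 kcal/mol from its barrier at B3LYP-D3(BJ)/def2-SVP.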